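Notes to self on this series, structures first. Take the 4-fluorophenyl member as the template, `[O:2]=[C:6]([O-:10])[c:4]1[n:3][o:5][c:7]2cc(-c3ccc(F)cc3)ccc12`. A carboxylate group sits on C4, with C6 as its carbon and O2 and O10 as its oxygens, and the negative charge is drawn on O10. Next to C4 stands N3, next to N3 stands O5, and O5 is attached to C7, a carbon shared with the benzene ring. The ring holding the nitrogen and the oxygen is five-membered and fused to that six-membered ring.

The step as drawn, with labels: `Fc1ccc(-c2ccc3[c:4]([C:6](=[O:2])[O-:10])[n:3][o:5][c:7]3c2)cc1>>[O:2]=[C:6]=[O:10].Fc1ccc(-c2ccc([C:4]#[N:3])[c:7]([O-:5])c2)cc1`. Two bonds break, C6-C4 and N3-O5, and no bond forms between separate atoms. Read the product side atom by atom: C6, O2 and O10 leave as carbon dioxide, C4 and N3 end up as a cyano group on the benzene ring, and O5 stays on C7 as an oxide carrying the negative charge. The five-membered ring is gone. All four members make this same drawn change, with the same labels.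

What differs is the aryl group on the benzene ring. Its attachment carbon is separated from C7 by one ring carbon, and it stands opposite the fused carbon that holds C4. It touches none of the reacting atoms directly. Three members carry a substituted benzene ring there. In the 4-fluorophenyl member the fluorine stands opposite the link. In the 3,5-difluorophenyl member, `O=C([O-])c1noc2cc(-c3cc(F)cc(F)c3)ccc12`, two fluorines stand meta to the link, and in the 3-nitrophenyl member, `O=C([O-])c1noc2cc(-c3cccc([N+](=O)[O-])c3)ccc12`, a nitro group stands meta to the link. The fourth member, 2-pyridyl, `O=C([O-])c1noc2cc(-c3ccccn3)ccc12`, stands apart as drawn: its ring holds a nitrogen right next to the link carbon. The two fluorine members form a pair within the three benzene cases.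

Open questions: how high is the climb for each member, does anything else shift from member to member with it, and which of the two breaking bonds has come further at the saddle point?

Energies now, with the convention noted once: what follows is electronic energy at ωB97M-V/def2-TZVP on geometries from B3LYP-D3(BJ)/ma-def2-SVP (with p functions on hydrogen) in a conductor-like polarizable continuum model of acetonitrile, with each barrier counted from the minimum at the reactant end of the path, wherever nothing else is named; the geometries were optimised in that medium too. In rising order of the barrier in electronic energy above the minimum at the reactant end of the path at ωB97M-V/def2-TZVP//B3LYP-D3(BJ)/ma-def2-SVP (with p functions on hydrogen) in a conductor-like polarizable continuum model of acetonitrile: the 3-nitrophenyl member, 27.9 kcal/mol, and the 3,5-difluorophenyl member, 28.0 kcal/mol, and the 4-fluorophenyl member, 28.2 kcal/mol, and the 2-pyridyl member, 28.4 kcal/mol, about the same. That spans a range of 0.5 kcal/mol between the lowest and the highest value of the barrier in electronic energy above the minimum at the reactant end of the path at ωB97M-V/def2-TZVP//B3LYP-D3(BJ)/ma-def2-SVP (with p functions on hydrogen) in a conductor-like polarizable continuum model of acetonitrile in the series.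

Does the reaction energy shift from member to member along with the barrier? In rising order of the reaction energy in electronic energy between the minima at the two ends of the path at ωB97M-V/def2-TZVP//B3LYP-D3(BJ)/ma-def2-SVP (with p functions on hydrogen) in a conductor-like polarizable continuum model of acetonitrile: the 3-nitrophenyl member, -25.2 kcal/mol, and the 3,5-difluorophenyl member, -25.1 kcal/mol, and the 4-fluorophenyl member, -24.7 kcal/mol, and the 2-pyridyl member, -24.6 kcal/mol, about the same.

On to the saddle point itself, and how far each breaking bond has got there. For reference, the bond orders are of Wiberg's kind, in the IAO basis, at B3LYP-D3(BJ)/ma-def2-SVP (with p functions on hydrogen). C6-C4 stands at 45% of its change in bond order at the transition state of the 3-nitrophenyl member, and N3-O5 stands at 67% of its change in bond order. In the pyridine case, C6-C4 stands at 46% of its change in bond order at the transition state of the 2-pyridyl member, and N3-O5 stands at 67% of its change in bond order. The two fluorine members get a plain statement each: N3-O5 is further along than C6-C4 at the transition state of the 4-fluorophenyl member, and at the transition state of the 3,5-difluorophenyl member, C6-C4 is less advanced than N3-O5.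

Then the distances, as a check on the same two bonds in real space. The optimised structures have lengths of 1.81 Å for C6-C4 and 2.12 Å for N3-O5 at the transition state of the 2-pyridyl member and lengths of 1.80 Å for C6-C4 and 2.12 Å for N3-O5 at the transition state of the 3,5-difluorophenyl member. Alongside these stand lengths of 1.81 Å for C6-C4 and 2.13 Å for N3-O5 at the transition state of the 4-fluorophenyl member and lengths of 1.81 Å for C6-C4 and 2.12 Å for N3-O5 at the transition state of the 3-nitrophenyl member.

Last question for these notes: where does the saddle point sit along the path? The transition state is central in all four members.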